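Question: which bonds change between the two molecules of this step, and what does its reaction energy come to?

In `C[C:9](/[CH:8]=[C:1](/c1ccco1)[CH:6]=[CH2:4])=[C:7]=O>>C[C:9]1=[CH:8][C:1](c2ccco2)=[CH:6][CH2:4][C:7]1=O`, the left side is an open-chain ketene: C7 is the ketene carbon, doubly bonded to oxygen and to C9, and C9 bears a methyl group. The chain runs on from C9 through C8 and C1 to C6 and ends at C4, a methylene end doubly bonded to C6. C1 bears a furan ring, joined through the ring carbon next to the furan oxygen.

The step drawn here, read from left to right, is a six-electron ring closure of a dienylketene to a cyclohexa-2,4-dienone.

The right side is a cyclic ketone: its six-membered ring consists of C7, C9, C8, C1, C6 and C4, and C7 is now the carbonyl carbon. The new bond on the product side is C7-C4, which joins the ketene carbon to the methylene end. No bond is gone. C7-C9 drops to a single bond. C8-C1 and C6-C4 each drop to a single bond. C9-C8 rises to a double bond, and C1-C6 rises to a double bond. Of these two double bonds, C9-C8 carries the methyl group at C9, and C1-C6 carries the furan ring at C1. C4 is now a saturated ring carbon between C6 and C7.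

In this class one molecule becomes another; energies, geometries and harmonic frequencies alike come from B3LYP-D3(BJ)/def2-SVP, gas phase; a reaction energy here is the product side's energy less the reactant side's, taken between the minima at the two ends of the path; free energies are for ideal gases at 298.15 K, each species at 1 atm. This step's reaction energy is -32.3 kcal/mol in electronic energy and -30.0 kcal/mol in free energy: a correction of +2.3 kcal/mol. By itself the entropy term is +1.5 kcal/mol: no molecule is gained or lost, so little free motion is traded for vibration or back; zero-point energy and thermal enthalpy make up the other +0.8 kcal/mol of the correction. Taking every class together, over 550 computed steps in which one molecule becomes another, none larger than 23 non-hydrogen atoms, the median correction is +0.7 kcal/mol, four in five from -1.8 kcal/mol to +3.6 kcal/mol; so a step of no known class is estimated by its electronic reaction energy plus 0.7 kcal/mol, with 2.9 kcal/mol as the margin. Among 67 counted steps of this class the median correction is +2.8 kcal/mol; +2.4 kcal/mol to +3.3 kcal/mol holds four in five; this step lies under that range. To estimate the reaction energy in free energy of a further step of this class, add 2.8 kcal/mol to its electronic reaction energy and allow 0.5 kcal/mol (how far that range reaches from its median); what the margin covers is the correction's spread, not the error of a reaction energy. Worked on this step, the rule by the count of molecules gives -31.6 kcal/mol; computed: -30.0 kcal/mol; 1.6 kcal/mol apart, inside the count's margin of 2.9 kcal/mol. The class's rule, worked likewise: -32.3 kcal/mol plus 2.8 kcal/mol gives -29.5 kcal/mol, 0.5 kcal/mol from the computed -30.0 kcal/mol, inside the class's margin of 0.5 kcal/mol; the nearer estimate is the class's; since the class's margin is the longer side of the class's range, a step beyond the end nearer the median can still lie inside that margin.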